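In the reaction as drawn, `N#CC[N:5]=[N+:2]=[N-:8].COC[C:7]#[CH:4]>>COC[c:7]1[n:5](CC#N)[n:2][n:8][cH:4]1`, a methylene carbon links the cyano group to N5, the azide nitrogen that carries the substituent. On the alkyne, C7 carries a methoxymethyl group and C4, the terminal carbon, a hydrogen. As drawn, from left to right, this step is a 1,3-dipolar cycloaddition of an azide to an alkyne.

The azide is a chain of three nitrogens, N5, N2 and N8, drawn with two double bonds, a formal positive charge on the central N2 and a formal negative charge on the terminal N8. Its cyanomethyl group holds a carbon-nitrogen triple bond that lies outside the reacting atoms and is drawn unchanged in the product. The triple bond of the alkyne joins C7 and C4, and the ether oxygen of the methoxymethyl group stands two bonds from C7. Two bonds form, N5-C7 and N8-C4, and each end of the azide chain joins one end of the alkyne. The pairing as drawn puts the substituted nitrogen N5 on the substituted carbon C7, and the unsubstituted terminal nitrogen N8 on the hydrogen-bearing carbon C4. N2-N8, a double bond in the azide, and C7-C4, a triple bond in the alkyne, both end up as bonds of the new ring. What is new in the product is a five-membered triazole ring, closed through those two new bonds, with no formal charge drawn on it; N5 and C7, neighbours in that ring, bear the cyanomethyl and methoxymethyl groups, and C4 keeps its hydrogen.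

Geometries from B3LYP-D3(BJ)/def2-SVP; on them electronic energies in the gas phase, barriers from the separated molecules. At M06-2X/def2-TZVP this step's barrier is 17.8 kcal/mol, at ωB97M-V/def2-TZVP 15.4 kcal/mol: a move by -2.4 kcal/mol. That move has a median of -2.7 kcal/mol in its class (131 steps computed alike) and runs from -3.2 kcal/mol to -2.3 kcal/mol in eight of ten: this step lies inside that span. In eight of ten or more of these steps the class's median, added to the barrier at M06-2X/def2-TZVP, gave the barrier at ωB97M-V/def2-TZVP to within 0.5 kcal/mol: on a next step of the class computed alike allow for that much. On this step itself 17.8 kcal/mol with the median added gives 15.1 kcal/mol, 0.3 kcal/mol from the 15.4 kcal/mol at ωB97M-V/def2-TZVP: within that allowance; without the median added the miss is 2.4 kcal/mol; this step is itself among the 131 steps counted.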